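`C[N:8]([C:7](c1cccc(C#N)c1)=[O:5])[SiH:9](C)C>>C/[N:8]=[C:7](\c1cccc(C#N)c1)[O:5][SiH:9](C)C`

Si9-O5 forms and Si9-N8 breaks in this one drawn step: the silicon passes from the nitrogen of an amide to the carbonyl oxygen of the same molecule. Nothing else is drawn in the reaction: no base, no catalyst, no second molecule, and no charge on any atom. The starting material is a tertiary amide. Its nitrogen, N8, carries three groups: a methyl group, the acyl carbon C7 and the dimethylsilyl group, joined through Si9. Si9 carries one hydrogen and two methyl groups in addition to its bond to N8. C7 is the carbonyl carbon, double-bonded to O5, and it also bears a benzene ring, the one ring in the molecule. A cyano group sits on that ring, meta to C7. O5 is bonded to C7 alone, and N8 and O5 both hang on C7, so the silicon travels between two atoms that share one neighbour. Neither N8 nor O5 carries a hydrogen. In the product, C7-O5 drops to a single bond and N8-C7 rises to a double bond. O5 now bears the dimethylsilyl group, and the methyl group is the one substituent left on N8.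

For this reaction's class there is a card (the numbers of one class's reactions, counted together), made from 31 reactions that we computed ourselves; as drawn, each is a 1,3-shift of a silyl group from nitrogen to oxygen; all of them start from a carboxamide with a silyl group on nitrogen; in all they have 12 to 18 non-hydrogen atoms. Electronic energies throughout, at ωB97M-V/def2-TZVP//B3LYP-D3(BJ)/def2-SVP in the gas phase; barriers are measured from the minimum at the reactant end of the path. The card's barriers: median 18.5 kcal/mol; eight in ten from 12.9 kcal/mol to 20.1 kcal/mol. Tried on its own members, each left out in turn, the median of the others misses the calculated barrier by 2.6 kcal/mol on the mean; 55% of these estimates lie within two kcal/mol. Left out in its turn, this reaction is given 18.5 kcal/mol. The barrier that the calculation finds for this reaction is 13.4 kcal/mol. That lies inside the span of the card's middle eight tenths. The estimate is 5.1 kcal/mol too high; this miss is larger than the card's mean error, 2.6 kcal/mol. At the saddle point, in eight of ten of the card's reactions Si9-O5 measures between 1.99 Å and 2.06 Å; the card's estimate is 2.04 Å, the calculated length 2.00 Å; in eight of ten of the card's reactions Si9-N8 measures between 2.02 Å and 2.11 Å; the card's estimate is 2.09 Å, the calculated length 2.02 Å.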